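Which bonds change in the step `C1=NC[CH2:7][O:4]1>>C1=NC[C-:7]=[O+:4]1.[H][H]`, and how high is its barrier? The reactant `C1=NC[CH2:7][O:4]1` is a five-membered ring of three carbons, one nitrogen and one oxygen, and the reacting carbon C7 is a ring methylene group: it carries H7a and H7b and is bonded to the ring oxygen O4 on one side and to a second ring methylene group on the other. O4 is bonded to C7 and to a ring carbon that carries one hydrogen and a double bond to the ring nitrogen; that nitrogen is bonded to the second methylene group. The class of this step gathers steps that start from one molecule, drawn from two public data sets and recomputed at one level, in each of which, as here, a hydrogen-hydrogen bond forms, two carbon-hydrogen bonds break and a carbon-oxygen single bond becomes a double bond. The sorting looks at the changing bonds and at which of them share an atom, at nothing beyond in the molecule; the members hold up to 8 non-hydrogen atoms. The two hydrogens that are lost sit on one and the same carbon, C7. C7-H7a breaks, C7-H7b breaks, and H7a-H7b forms, giving the hydrogen molecule `[H][H]`. C7-O4 rises to a double bond. At the saddle point, three of the four named atoms form a ring and the other labelled atom lies outside it. The new ring compound `[C-:7]1=[O+:4]C=NC1` has no hydrogen on C7; as drawn, C7 bears a formal negative charge and O4 a formal positive charge, on neighbouring atoms of a molecule that is neutral as a whole. In this class one molecule passes through the saddle point; level, geometries and harmonic frequencies: B3LYP-D3(BJ)/def2-SVP; an ideal gas, 298.15 K, 1 atm; barriers count from the minimum at the reactant end of the path. To reach a free energy of activation the electronic barrier is corrected for zero-point energy, for thermal enthalpy and, through minus the temperature times its change, for entropy. For this step the calculation gives 89.9 kcal/mol in electronic energy and 83.6 kcal/mol in free energy: its correction is -6.3 kcal/mol. 64 steps counted for the class: a median correction of -6.5 kcal/mol, four in five between -7.2 kcal/mol and -6.1 kcal/mol; this step's correction lies inside that range. An estimate for a further step of the class: its electronic barrier with 6.5 kcal/mol taken off, give or take 0.7 kcal/mol; at least four counted steps in five bear that out. Here: 89.9 kcal/mol less 6.5 kcal/mol leaves 83.4 kcal/mol, against 83.6 kcal/mol computed: 0.2 kcal/mol apart, inside the margin.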